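A: Start with the groups that sit around the metal: `[Rh+2:2]<-1<-2<-3<-4(<-[n:3]5n(c6cc(=O)c(cc-6nc5-c5[cH:5]cccc5)NC)-c5ccccc5)([O:1]C(C)=[O:6])<-[c]5(C)[c-]4(C)[c]3(C)[c]2(C)[c]15C>>[Rh+2:2]<-1<-2<-3<-4<-5(<-[c]6(C)[c]5([c]4(C)[c-]2(C)[c]63C)C)(<-[O:1]=C([OH:6])C)[c:5]2ccccc2-c2[n:3]1n(-c1ccccc1)c1-c(cc(c(=O)c1)NC)n2`

B: The ligands on Rh2 at the start include pentamethylcyclopentadienyl and acetate. Another partner holds on through N3, a ring nitrogen of a fused heterocycle. The neighbouring ring nitrogen carries a phenyl group, and the fused carbon ring bears a carbonyl and a methylamino group.

A: Where are the atoms that move?

B: The carbon next to N3 carries an aryl ring, and C5 is the ortho carbon of that ring, with H5 on it. O1 is the acetate oxygen on Rh2, and O6 is its partner on the same carbon. By the drawing, Rh2-C5 and H5-O6 form, and C5-H5 breaks.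

A: What name does this change go by?

B: As drawn, the step is a metalation of an aromatic carbon by rhodium, with the proton passed to a bound carboxylate. In the end drawing, acetic acid stays on Rh2 through O1, and a new ring joins Rh2, N3 and C5 through the heterocycle and the aryl ring.

A: Where do the numbers for each stage come from?

B: A neural network potential named OrbMol v2 supplied both geometries and energies.

A: The drawing leaves the geometry open. Does C5 reach the metal before the step begins?

B: At the start C5 touches Rh2, although the drawing gives no bond. In the first minimum Rh2-C5 is 2.58 Å, at the saddle point 2.22 Å, in the second minimum 2.03 Å.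

A: How does H5 travel from C5 to O6?

B: In the first minimum C5-H5 is 1.10 Å, at the transition state 1.34 Å. H5-O6 is 1.32 Å at the saddle and 0.98 Å in the second minimum. The angle C5-H5-O6 measures 166° at the saddle.

A: What happens to the atoms already on the metal?

B: In the first minimum Rh2-N3 is 2.21 Å, at the transition state 2.18 Å, in the second minimum 2.16 Å. Rh2-O1 goes from 2.04 Å in the first minimum to 2.09 Å at the saddle and to 2.17 Å in the second minimum. The angle O1-Rh2-C5 measures 100° in the transition structure.

A: And how does the new ring look as it closes?

B: At the transition state the angle N3-Rh2-C5 is 75°, in the second minimum 78°.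

A: What does the passage cost, and what stands behind that energy?

B: OrbMol v2 approximates ωB97M-V/def2-TZVPD; a small network taught at that level on similar steps corrected its electronic energies. The complex carries a single positive charge in all, and the counterion was left out. Numbers mean gas-phase electronic energy, measured from the starting minimum. The step demands a climb of 7.5 kcal/mol to the saddle point. One starting conformer stands behind the barrier.

A: Where does the profile finish?

B: The end lies 8.5 kcal/mol below the start. The second minimum faces an activation barrier of 16.0 kcal/mol for the way back.

A: What do these energies leave out?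

B: Zero-point energy is missing from the electronic energies, and a hydrogen moves in this step. The start is the form with one carboxylate arm free, and the cost of reaching it from the chelate is not counted. This is a single step of the cycle, from a complex taken as already formed.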